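`[CH:1]#[N+:8][CH2-:2].COC(=O)[CH:4]=[CH2:5]>>COC(=O)[C@H:4]1[CH2:2][N:8]=[CH:1][CH2:5]1`

`CC[C:1]#[N+:8][CH2-:2].COC(=O)[CH:4]=[CH2:5]>>CC[C:1]1=[N:8][CH2:2][C@@H:4](C(=O)OC)[CH2:5]1`

Taken from left to right as drawn, each of the two reactions is a 1,3-dipolar cycloaddition of a nitrile ylide to an alkene.

The hydrogen member and the ethyl member start from the same alkene, whose double bond C5-C4 carries an ester group on C4, and from a nitrile ylide with one common skeleton: C1 is triple-bonded to N8, which bears a formal positive charge, and N8 is singly bonded to the methylene carbon C2, which bears a formal negative charge. These two molecules stand on the left-hand side of each member. The right-hand side of each member is a single molecule with a five-membered ring that contains one nitrogen atom and carries no formal charges. The ring runs through C1, N8, C2, C4 and C5. In both members, C1-C5 and C2-C4 form. C5-C4 drops to a single bond, and the triple bond of the ylide appears in the ring as a carbon-nitrogen double bond. The one group that is changed stands on C1: the hydrogen member has a hydrogen atom there, the ethyl member an ethyl group. C1 is itself an atom whose bonds change, and the group is attached directly to it on both sides: on the left-hand side at the triple-bonded end of the ylide, on the right-hand side at the ring carbon double-bonded to N8 and bonded to C5.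

For both members the reaction energy is taken between the separate, relaxed molecules of the two sides, right-hand side less left-hand side; what is compared throughout is the electronic reaction energy at B3LYP-D3(BJ)/def2-SVP; lower means more negative or less positive, and a lower member is named only where the two differ by more than 1.0 kcal/mol; the structures of reactants and products were optimised once, in the gas phase, and both media use them. In the gas phase, -70.2 kcal/mol is computed as the reaction energy of the hydrogen member, -72.1 kcal/mol as that of the ethyl member; the difference comes to 1.9 kcal/mol, and the lower value belongs to the ethyl member. For the reaction energy in a conductor-like polarizable continuum model of toluene the calculation returns -69.9 kcal/mol for the hydrogen member and -71.8 kcal/mol for the ethyl member: the ethyl member is lower in reaction energy by 1.9 kcal/mol. The ethyl member's reaction energy less the hydrogen member's equals the energy of an exchange on paper, in which the ethyl member's reaction runs forwards and the hydrogen member's backwards. Between the gas phase and the conductor-like model of toluene the shifts in reaction energy are +0.3 kcal/mol for the hydrogen member, +0.3 kcal/mol for the ethyl member; the difference is -1.9 kcal/mol both times: unchanged to the tenth. The count for this class covers 328 pairs built from 315 reactions: 0.2 kcal/mol is the median size of a difference's change, 0.3 kcal/mol that of a reaction energy's shift; in eight pairs out of ten the change is 0.3 kcal/mol or less; a lower member can be named in the gas phase in 225 pairs: in the conductor-like model of toluene the same member is lower in 220, the other in none, and the call is too close in 5; the pairs counted for the class include this pair. In the case of one more pair from this class, the difference in the conductor-like model of toluene can be put equal to the one in the gas phase, a rule that is off by 0.3 kcal/mol or less eight times out of ten; the lower member stays the lower in 220 of 225 pairs that can be ranked; a difference changes by 0.2 kcal/mol in the median, a reaction energy on its own shifts by 0.3 kcal/mol: more, though not twice as much; what is measured is the change of medium, not the error of the continuum model. The rule holds exactly here: the difference is the same to the tenth at both settings; and the ethyl member keeps the lower reaction energy from the gas phase to the conductor-like model of toluene.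

How often such an estimate holds was counted on some computed cases of the class; for further cases it may hold less often.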